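Let us begin with what stands on the board. The diene `CO[C:9]1=[CH:6][CH:2]=[CH:4]C1` is a five-membered carbon ring, and its two double bonds are C9-C6 and C2-C4. C9 carries a methoxy group and is joined on its other side to the ring's methylene carbon; C4, at the far end of the diene, is joined to that same methylene carbon and bears a hydrogen. The partner is `C[CH:8]=[O:1]`, with a methyl group and a hydrogen on C8 and nothing but C8 on O1.

In the product `CO[C@@:9]12C[C@@H:4]([CH:2]=[CH:6]1)[O:1][C@@H:8]2C` we read two new bonds. C9-C8 forms, and C4-O1 forms. C9-C6 drops to a single bond, C2-C4 drops to a single bond, C8-O1 drops to a single bond, and C6-C2 rises to a double bond. At the saddle point the reacting atoms form a ring of six atoms, and the approach we have is the exo one. The geometries, the saddle point's and those of the minima on both sides, were optimised at B3LYP-D3(BJ)/def2-SVP; each further level is a single point on them.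

How high is the barrier, and how does the number depend on the level we name with it? One convention before any energy: unless something else is named, an energy here is an electronic energy at B3LYP-D3(BJ)/def2-SVP in the gas phase, and a barrier is counted from the separated molecules. For the geometry's own level we write down a barrier of 21.8 kcal/mol in electronic energy above the separated molecules at B3LYP-D3(BJ)/def2-SVP in the gas phase. The product side comes with a reaction energy of -4.5 kcal/mol in electronic energy between the separate, relaxed molecules of the two sides at B3LYP-D3(BJ)/def2-SVP in the gas phase.

Now the single points, one name after the other. We note next a barrier of 25.7 kcal/mol in electronic energy above the separated molecules at ωB97M-V/def2-TZVP//B3LYP-D3(BJ)/def2-SVP in the gas phase. As for the shift, set against B3LYP-D3(BJ)/def2-SVP, ωB97M-V/def2-TZVP//B3LYP-D3(BJ)/def2-SVP raises the barrier, counted from the separated molecules, by 3.9 kcal/mol, both in electronic energy in the gas phase. Beside it stands a reaction energy of -7.5 kcal/mol in electronic energy between the separate, relaxed molecules of the two sides at ωB97M-V/def2-TZVP//B3LYP-D3(BJ)/def2-SVP in the gas phase.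

What does the remaining level say for the same saddle point? Here the calculation yields a barrier of 26.8 kcal/mol in electronic energy above the separated molecules at ωB97X-D/6-311+G(d,p)//B3LYP-D3(BJ)/def2-SVP in the gas phase. Its reaction side has a reaction energy of -5.2 kcal/mol in electronic energy between the separate, relaxed molecules of the two sides at ωB97X-D/6-311+G(d,p)//B3LYP-D3(BJ)/def2-SVP in the gas phase. For the shift of this last entry, set against B3LYP-D3(BJ)/def2-SVP, ωB97X-D/6-311+G(d,p)//B3LYP-D3(BJ)/def2-SVP raises the barrier, counted from the separated molecules, by 5.0 kcal/mol, both in electronic energy in the gas phase.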